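Take `N#C[C:8]1=[CH:3][CH2:9][CH2:2]1>>N#C[C:8]([CH:3]=[CH2:9])=[CH2:2]` and `CC(C)(C)[C:8]1=[CH:3][CH2:9][CH2:2]1>>CC(C)(C)[C:8]([CH:3]=[CH2:9])=[CH2:2]`. The two reactions shown share their class: either one, taken from left to right as drawn, is an electrocyclic ring opening of a cyclobutene. The single change between the two structures is the group on C8: a cyano group in the cyano member, a tert-butyl group in the tert-butyl member. On the left-hand side of each reaction stands a four-membered ring of C8, C3, C9 and C2, with its double bond between C8 and C3. On the right-hand side the ring is gone, and an open chain runs C2, C8, C3, C9. In both members C9-C2 breaks, C9-C3 rises to a double bond, C8-C2 rises to a double bond, and C3-C8 drops to a single bond. On both sides the group stands directly on C8, an atom whose bonds change. C8 is bonded to C2, one end of the broken bond, and stands two bonds from C9, the other end. Which member has the lower, that is the more negative, reaction energy is said only for differences above 1.0 kcal/mol; in the solvent model no structure is relaxed again: reactants and products stand as optimised in the gas phase; right-hand side less left-hand side, taken between the reactant and the product, each at its lowest located minimum: that is either member's reaction energy; the reaction energies compared are electronic ones, from the single level B3LYP-D3(BJ)/def2-SVP. In the gas phase, -8.5 kcal/mol is computed as the reaction energy of the cyano member, -4.6 kcal/mol as that of the tert-butyl member: a difference of 3.9 kcal/mol, and the cyano member lies lower. The reaction energies in a conductor-like polarizable continuum model of toluene are -8.7 kcal/mol (the cyano member) and -5.0 kcal/mol (the tert-butyl member): the cyano member is lower in reaction energy by 3.7 kcal/mol. On paper, the tert-butyl member's reaction forwards and the cyano member's backwards add up to an exchange, whose energy is the tert-butyl member's reaction energy less the cyano member's. The shifts from the gas phase to the conductor-like model of toluene are -0.2 kcal/mol (the cyano member) and -0.4 kcal/mol (the tert-butyl member); the difference reads +3.9 kcal/mol in the gas phase and +3.7 kcal/mol in the conductor-like model of toluene and so changes by 0.2 kcal/mol. In this class, where 177 pairs of 120 reactions are counted, this change of medium shifts a reaction energy by 0.4 kcal/mol and the difference within a pair by 0.2 kcal/mol, median sizes; in eight pairs out of ten the difference changes by at most 0.4 kcal/mol; for the 114 pairs that can be ranked in the gas phase, the ranking in the conductor-like model of toluene is the same in 108, reversed in none and too close to call in 6; this pair is part of that count. Looking ahead to the next pair of this class, the difference in the gas phase is kept as the estimate in the conductor-like model of toluene, with 0.4 kcal/mol either way covering eight cases out of ten; of the 114 ranked pairs the ranking survives in 108; for a single reaction energy the median shift is 0.4 kcal/mol, two times the difference's 0.2 kcal/mol or more; the counts compare one setting with the other and give no verdict on the continuum model. The rule, applied to this pair, misses by 0.2 kcal/mol, within the 0.4 kcal/mol allowed; and the cyano member keeps the lower reaction energy from the gas phase to the conductor-like model of toluene.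

How often such an estimate holds was counted on some computed cases of the class; for further cases it may hold less often.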